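Which bonds change in this step, and how far does its barrier differ between two kinds of calculation, for this step and for a next one of its class? In `Fc1cccc(/[CH:9]=[CH:5]\[CH2:6][SiH3:2])c1>>Fc1cccc([C@@H:9]([CH:5]=[CH2:6])[SiH3:2])c1` the left side has a silyl group on a methylene carbon: Si2 bears three hydrogens and is bonded to C6, and C6 bears two hydrogens and is bonded to C5. C5 bears one hydrogen and is joined by a double bond to C9. C9 bears one hydrogen and a benzene ring with a fluorine meta to the point of attachment. Across C5-C9, the ring and C6 are drawn cis. As drawn, from left to right, this step is a 1,3-silyl shift of an allylsilane.

The three carbons C6, C5 and C9 form the allyl chain, and Si2 stands on one end of it. C5 lies between C6 and C9, and in the reactant Si2 has no bond to C9. Reactant and product are isomers: no atom is added or lost. Si2-C6 breaks. Si2-C9 forms, a new bond between the silicon and the carbon that carries the ring. C6-C5 rises to a double bond, and C5-C9 drops to a single bond. In the product `[CH2:6]=[CH:5][C@@H:9]([SiH3:2])c1cccc(F)c1`, C9 bears Si2, the ring, C5 and one hydrogen, four different groups, and the drawing gives it one configuration. C5 and C6 now make a vinyl group, with C6 as its methylene end. The ring and its fluorine keep all their bonds as drawn, and Si2 keeps its three hydrogens.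

Electronic energies in the gas phase, barriers from the reactant at its lowest located minimum; both levels on geometries from B3LYP-D3(BJ)/def2-SVP. At B3LYP/def2-SVP this step's barrier is 49.3 kcal/mol, at B3LYP-D3(BJ)/def2-SVP 48.2 kcal/mol: a move by -1.1 kcal/mol. The 138 steps of its class computed alike show -1.6 kcal/mol in the median for that change, eight of ten between -2.6 kcal/mol and -0.4 kcal/mol: this step lies inside that span. A next step of this class computed alike: its barrier at B3LYP/def2-SVP plus the class's median, give or take 1.2 kcal/mol, is what to expect at B3LYP-D3(BJ)/def2-SVP: it held in eight of ten or more of these steps. This step's own sum, 47.7 kcal/mol, misses its barrier at B3LYP-D3(BJ)/def2-SVP by 0.5 kcal/mol: within the allowance; with nothing added the two barriers lie 1.1 kcal/mol apart; this step is one of the 138 steps counted.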